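Question: in the step `N#CC/[CH:7]=[S+:2]/[O-:8].C[C:6]#[C:1]Br>>C[C:6]1=[C:1](Br)[C@H:7](CC#N)[S:2][O:8]1`, which bonds change, and how high is the barrier?

Answer: the ring of atoms in which the bonds change runs from C7 to S2, on to O8, across to C6, on to C1 and back to C7: at the transition state the reacting atoms form a ring of five atoms. Three of these atoms come from `N#CC/[CH:7]=[S+:2]/[O-:8]`. They make up its chain, in which C7 is doubly bonded to S2, S2 carries a formal positive charge and O8 a formal negative charge. C7 also bears one hydrogen and the cyanomethyl group. The other two atoms come from `C[C:6]#[C:1]Br`. They are the ends of its triple bond, with the methyl group on C6 and the bromine on C1. The chain offers its two ends, C7 and O8, and the triple bond offers C1 and C6. The labels pair them: C7-C1 forms, O8-C6 forms, and so two bonds form in the same step. C7-S2 drops to a single bond. C1-C6 drops to a double bond. The drawn product is `C[C:6]1=[C:1](Br)[C@H:7](CC#N)[S:2][O:8]1`, a neutral ring of five atoms with no formal charge left on S2 or O8. In it S2 links C7 to O8, and O8 links S2 to C6. C6 keeps the methyl group, C1 keeps the bromine, and a double bond joins these two carbons. C7 is now a stereocentre drawn with one configuration, carrying its hydrogen, the cyanomethyl group, C1 and S2. The cyano group stays as it was drawn. What remains is the height of the barrier.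

Each number in a solvent rests on single points at the gas-phase geometries, in electronic energy at B3LYP-D3(BJ)/def2-SVP, and is set against the gas phase; the barrier is counted from the complex of the two partners; up to 0.5 kcal/mol counts as about the same. For this ring closure the calculation gives a barrier of 16.9 kcal/mol in the gas phase. Acetonitrile raises the barrier by 1.6 kcal/mol in the conductor-like model and raises it by 0.7 kcal/mol in SMD. Toluene raises the barrier by 0.8 kcal/mol in the conductor-like model and leaves it unchanged to the tenth of a kcal/mol in SMD: the second counts as about the same as in the gas phase. Acetonitrile leaves the barrier 0.8 kcal/mol above where toluene leaves it, both in the conductor-like model. The charges are IAO charges. The labelled atoms are, as drawn, C7, S2 and O8 of the chain and C1 and C6 of the triple bond; at them C7-C1 and O8-C6 form, C7-S2 drops to a single bond and C1-C6 drops to a double bond. Signs aside, the labelled atoms bear 0.32 e less charge at the transition state than at the reactant end of the path. In every 100 steps computed alike whose labelled atoms bear over 0.10 e less charge, signs aside, at the transition state, acetonitrile in the conductor-like model lowers the barrier in 30, raises it in 35 and leaves it about the same in 35: this step belongs to the 35 with the higher barrier; in SMD acetonitrile raises this step's barrier. B3LYP-D3(BJ)/def2-SVP puts this step's gas-phase barrier too low: on the same geometries ωB97M-V/def2-TZVP gives 24.3 kcal/mol.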